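Start at the reactant end of the path, before any bond has started to change: there are two molecules, each still intact. The step as drawn runs `O=[C:5]=[CH:7]Cl.C[Si](C)(C)OC[CH:4]=[O:1]>>C[Si](C)(C)OC[C@H:4]1[C@@H:7](Cl)[C:5](=O)[O:1]1`. As drawn, from left to right, this step is a [2+2] cycloaddition of a ketene with a carbonyl compound to a beta-lactone.

Take the ketene, `O=[C:5]=[CH:7]Cl`, which is chloroketene. Its central carbon, C5, carries a double bond to C7 and a double bond to an oxygen atom that has no label. C5 has no substituent beyond these two double bonds. C7, at the other end of the carbon-carbon double bond, carries a chlorine atom and one hydrogen.

The other molecule, `C[Si](C)(C)OC[CH:4]=[O:1]`, is an aldehyde. Its carbonyl carbon is C4 and its carbonyl oxygen is O1. C4 carries one hydrogen and a methylene group. That methylene group is joined to an ether oxygen, and the ether oxygen is joined to a trimethylsilyl group, so a silyl ether stands on the carbon next to C4.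

Each molecule brings two reacting atoms: C5 and C7 from the ketene, C4 and O1 from the aldehyde. Two bonds form in this step. The new bond C7-C4 joins the chlorine-bearing carbon of the ketene to the aldehyde carbon. The new bond C5-O1 joins the central ketene carbon to the aldehyde oxygen. Neither molecule loses a bond outright, as drawn: C7-C5 drops to a single bond, and C4-O1 drops to a single bond.

The product, `C[Si](C)(C)OC[C@@H:4]1[O:1][C:5](=O)[C@@H:7]1Cl`, has a four-membered ring. Going round it, O1 is joined to C4, C4 to C7, C7 to C5, and C5 back to O1. The unlabelled oxygen stays on C5, double bonded, as the carbonyl oxygen of the lactone. C7 now holds chlorine, hydrogen, C4 and C5. C4 holds hydrogen, the methylene group, C7 and O1. In the drawn product both C4 and C7 are stereocentres. The trimethylsilyl ether stays as it was drawn in the aldehyde. Around the ring, then, the chlorine stands on C7, next to the lactone carbonyl at C5, and the silyl ether side chain stands on C4, next to the ring oxygen O1.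

Energies are electronic, at B3LYP-D3(BJ)/def2-SVP in the gas phase, counted from the complex of the two partners; how far a bond has come means the share made of its change in Wiberg bond order between the path's two ends. The barrier comes to 18.3 kcal/mol, the reaction energy to -31.8 kcal/mol. At the saddle point C7-C4 measures 2.36 Å (bond order 0.26) and C5-O1 measures 1.76 Å (bond order 0.45). At the saddle point the two forming bonds have come 34% of their way on the mean; its class, 342 steps computed alike, has a median of 34%, with eight of ten from 29% to 41%: this step lies inside that span. Up to a reaction energy of -30.7 kcal/mol, their median, these steps make up the more downhill half, with saddle points at a median of 32%; the other half at 36%: 4 points apart, the more downhill half the less far along, but step by step the tie is weak (a correlation of +0.33 between reaction energy and progress; under +0.50): in this class the two halves do not part clearly; this step is of the more downhill half. The 87 classes computed alike, cut in three by their median reaction energies: in the most downhill third (-107.9 kcal/mol to -31.5 kcal/mol) the classes' saddle points lie at a median of 27%, in the middle third at 39%, in the third at the uphill end (-9.5 kcal/mol to +39.7 kcal/mol) at 51%; this step's class, at -30.7 kcal/mol, is of the middle third; for related steps textbooks know this direction, the more downhill the earlier the saddle point, as the Hammond postulate. Eight of ten or more of the steps of this step's class keep within 7 points of its median; allow for as much on a next step of the class.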